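Which bonds have to be made and which broken in `[CH:1]#[N+:2][NH-:4].C/[N:7]=[CH:9]/CC(F)F>>C[N:7]1[CH:1]=[N:2][NH:4][C@H:9]1CC(F)F`? The step drawn here, read from left to right, is a 1,3-dipolar cycloaddition of a nitrile imine to an imine. Two bonds form, C1-N7 and N4-C9, and none breaks outright. What are the two molecules on the left? The nitrile imine is a chain of three atoms: C1 carries one hydrogen and is triple-bonded to N2, N2 bears the formal positive charge and is singly bonded to N4, and N4 bears one hydrogen and the formal negative charge. The imine has a methyl group on N7 and a double bond from N7 to C9. C9 carries one hydrogen and a methylene group, and that methylene leads on to a carbon with two fluorines and one hydrogen. And what do you find on the right? One molecule, a ring of five atoms, three of them nitrogen and two of them carbon, with no formal charges. C1-N2 is a double bond there, and N7-C9 drops to a single bond. C9 is a stereocentre on this side, drawn as one configuration. Both levels are run on one set of geometries, from B3LYP-D3(BJ)/def2-SVP; the comparison is of electronic energies in the gas phase; a reaction energy is the difference between the separate, relaxed molecules of the two sides. This step's reaction energy reads -61.0 kcal/mol at B3LYP-D3(BJ)/def2-SVP and -63.9 kcal/mol at ωB97M-V/def2-TZVP; the shift is -2.9 kcal/mol. For this class (49 counted steps), shifts run from -4.9 kcal/mol to -1.7 kcal/mol in eight cases of ten, with a median of -3.0 kcal/mol; this step, one of those counted, lies inside that span. As to a further step of the class, the reaction energy at ωB97M-V/def2-TZVP is estimated as the one at B3LYP-D3(BJ)/def2-SVP less 3.0 kcal/mol, give or take 1.9 kcal/mol, as far as that span reaches from the median; it is the shift's spread that the margin measures: how near either level comes to the true value is another matter. This step by the rule: -61.0 kcal/mol less 3.0 kcal/mol comes to -64.0 kcal/mol; the value computed at ωB97M-V/def2-TZVP is -63.9 kcal/mol, 0.1 kcal/mol away, inside the margin.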